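`C[C:7]1=[N+:5]([O-:9])CCC1.CS[C:6]#[C:4]C`

Note to self, reading the drawing: C7 carries a methyl group and is bonded to N5, which carries O9; on the other partner, C6 carries a methylthio group and C4 a methyl group. The step as drawn is `C[C:7]1=[N+:5]([O-:9])CCC1.CS[C:6]#[C:4]C>>CS[C:6]1=[C:4](C)[C@:7]2(C)CCC[N:5]2[O:9]1`.

The step drawn here, read from left to right, is a 1,3-dipolar cycloaddition of a nitrone to an alkyne.

On the left, the nitrone `C[C:7]1=[N+:5]([O-:9])CCC1` is a ring of five atoms: N5, C7 and three methylene carbons. C7-N5 is a double bond, N5 bears a formal positive charge and O9 a formal negative one. The alkyne `C[C:4]#[C:6]SC` is an open chain with C4-C6 as its triple bond. On the right stands one molecule, `CS[C:6]1=[C:4](C)[C@:7]2(C)CCC[N:5]2[O:9]1`: two rings of five atoms that share the C7-N5 edge. Two bonds form, C7-C4 and O9-C6, and they close the new ring, which runs C7, C4, C6, O9, N5. No bond breaks as drawn. C7-N5 drops to a single bond, and C4-C6 is drawn as a double bond on the product side. N5 and O9 carry no formal charge there. C6 now holds both sulfur and O9. C7 carries no hydrogen and is a stereocentre, drawn as one configuration.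

The two reaction energies told here are taken between the separate, relaxed molecules of the two sides, as the product side's energy less the reactant side's; a single level serves throughout, B3LYP-D3(BJ)/def2-SVP in the gas phase, for geometries and harmonic frequencies too; throughout this class two molecules become one. The correction of this step is +3.6 kcal/mol: its reaction energy is -44.3 kcal/mol in electronic energy and -40.7 kcal/mol with zero-point energy. Zero-point energy is what vibrations hold even at absolute zero; two molecules end as one, so free motion has turned into further vibrations, and the product side holds more zero-point energy. Taking every class together, over 22,029 computed steps in which two molecules become one, none larger than 28 non-hydrogen atoms, +4.5 kcal/mol is the median correction, and from +3.4 kcal/mol to +5.6 kcal/mol lie four in five; so a step of no known class is estimated by its electronic reaction energy plus 4.5 kcal/mol, with 1.1 kcal/mol as the margin. That margin comes from the classes counted, most of them cycloadditions, and holds less often outside them. For the 424 steps counted in this class alone the correction has a median of +3.9 kcal/mol and spans +3.3 kcal/mol to +4.3 kcal/mol in four cases of five; this step's own correction lies inside that range. The reaction energy with zero-point energy of a further step of this class is estimated by its electronic reaction energy plus 3.9 kcal/mol, the margin being 0.6 kcal/mol (how far that range reaches from its median); neither margin says how accurate a reaction energy is at this level: each measures the spread of the correction. Worked on this step, the rule by the count of molecules gives -39.8 kcal/mol; computed: -40.7 kcal/mol; 0.9 kcal/mol apart, inside the count's margin of 1.1 kcal/mol. The class's rule on this step: -44.3 kcal/mol plus 3.9 kcal/mol gives -40.4 kcal/mol, 0.3 kcal/mol from the computed -40.7 kcal/mol, inside the class's margin of 0.6 kcal/mol; of the two the class's rule lands nearer.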